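`CC(C)(C)O[C:4]1=[C:9](Cl)[C:3](=[O:8])[C:5](=[O:1])[O:7]1>>CC(C)(C)O[C:4]([C:9](Cl)=[C:3]=[O:8])=[O:7].[C-:5]#[O+:1]`

`CC(=O)c1ccc([C:4]2=[C:9](Cl)[C:3](=[O:8])[C:5](=[O:1])[O:7]2)cc1>>CC(=O)c1ccc([C:4]([C:9](Cl)=[C:3]=[O:8])=[O:7])cc1.[C-:5]#[O+:1]`

Taken from left to right as drawn, the one reaction is a loss of carbon monoxide from a furan-2,3-dione to an alpha-oxoketene and so is the other.

Both reactions have the same ring on the left-hand side: a five-membered ring of O7, C4, C9, C3 and C5, with a double bond between C4 and C9, a chlorine on C9, and carbonyl oxygens outside the ring, O8 on C3 and O1 on C5. The right-hand side of each holds two molecules and no five-membered ring: carbon monoxide, made up of C5 and O1, and an open chain in which C4 carries O7 as a carbonyl oxygen and is joined to C9, which keeps its chlorine and is the end of the cumulated chain C9, C3, O8. Two bonds of the ring break, O7-C5 and C5-C3, and neither stands on the right-hand side. No new pair of atoms is bonded. O7-C4 rises to a double bond, C3-C9 rises to a double bond, C5-O1 rises to a triple bond, and C9-C4 drops to a single bond. The one group that is changed sits on C4, an atom whose bonds change, on both sides of each reaction. In the tert-butoxy member, C4 bears the tert-butoxy group through its oxygen atom. In the 4-acetylphenyl member, C4 bears a carbon of the benzene ring, and the acetyl group stands on the ring position opposite that carbon.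

Both reaction energies are defined alike: the difference between the separate, relaxed molecules of the two sides, with the left-hand side subtracted; two reaction energies within 1.0 kcal/mol of each other are too close to call; otherwise the more negative one is named as the lower; the reaction energies compared are electronic ones, for the gas phase; the four numbers rest on the structures optimised at B3LYP-D3(BJ)/def2-SVP.

The reaction energies at B3LYP-D3(BJ)/def2-SVP are 13.9 kcal/mol (the tert-butoxy member) and 28.8 kcal/mol (the 4-acetylphenyl member): a difference of 14.9 kcal/mol, and the tert-butoxy member lies lower.

Taken at B3LYP-D3(BJ)/def2-TZVP, the reaction energy is 8.6 kcal/mol in the tert-butoxy member's case and 22.2 kcal/mol in the 4-acetylphenyl member's, so that the tert-butoxy member lies 13.6 kcal/mol lower.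

On paper, the 4-acetylphenyl member's reaction forwards and the tert-butoxy member's backwards add up to an exchange, whose energy is the 4-acetylphenyl member's reaction energy less the tert-butoxy member's.

From B3LYP-D3(BJ)/def2-SVP to B3LYP-D3(BJ)/def2-TZVP, -5.3 kcal/mol is the shift of the tert-butoxy member's reaction energy and -6.6 kcal/mol that of the 4-acetylphenyl member's; the difference reads +14.9 kcal/mol at B3LYP-D3(BJ)/def2-SVP and +13.6 kcal/mol at B3LYP-D3(BJ)/def2-TZVP and so changes by 1.3 kcal/mol.

For this class the count runs over 345 pairs, which draw on 238 reactions: the median sizes are 6.5 kcal/mol for the shift of a reaction energy and 0.3 kcal/mol for the change of a difference; in eight pairs out of ten the change stays at 0.7 kcal/mol or less; ranking is possible at B3LYP-D3(BJ)/def2-SVP for 200 pairs: at B3LYP-D3(BJ)/def2-TZVP the ranking comes out the same in 190, opposite in none, too close to call in 10; that count includes this pair.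

For a pair of the class that was not counted, estimate the difference at B3LYP-D3(BJ)/def2-TZVP by the one at B3LYP-D3(BJ)/def2-SVP; eight times out of ten the two lie within 0.7 kcal/mol; in 190 of the 200 ranked pairs the lower member stays the same; the 0.3 kcal/mol of a difference compares with 6.5 kcal/mol for a reaction energy on its own: at least double; the accuracy of either level is not what these counts test.

In this pair the difference changes by 1.3 kcal/mol, outside the rule's 0.7 kcal/mol; the tert-butoxy member stays the lower member, at B3LYP-D3(BJ)/def2-SVP and at B3LYP-D3(BJ)/def2-TZVP.

How often such an estimate holds was counted on some computed cases of the class; for further cases it may hold less often.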